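`CC[C@@:1]1(c2cc(F)cc(F)c2)[CH2:8][C:7](=O)[O:6]1>>CC[C:1](c1cc(F)cc(F)c1)=[O:6].O=[C:7]=[CH2:8]`

`CC[C@:1]1(c2ccccc2F)[CH2:8][C:7](=O)[O:6]1>>CC[C:1](c1ccccc1F)=[O:6].O=[C:7]=[CH2:8]`

One class holds both reactions shown: taken from left to right as drawn, either one is a [2+2] cycloreversion of a beta-lactone to a ketene and a carbonyl compound.

Same in both: the left-hand side is one molecule, a beta-lactone whose four-membered ring runs C1, C8, C7, O6, and the right-hand side is two molecules, a ketone and ketene. On the left, C7 carries the carbonyl oxygen, C8 is the ring's methylene, and C1 carries an ethyl group and an aryl ring. The bond changes are identical in the 3,5-difluorophenyl member and the 2-fluorophenyl member. C8-C1 and O6-C7 are gone on the right-hand side, and the ring is open. The right-hand side has a double bond at C1-O6, which makes the ketone's carbonyl group, and a double bond at C8-C7, which makes ketene with the oxygen already on C7. Both of those are single bonds on the left. Ketene is the same molecule in both reactions and carries no aryl ring.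

The one changed group is the aryl ring: the 3,5-difluorophenyl group in the 3,5-difluorophenyl member, the 2-fluorophenyl group in the 2-fluorophenyl member. It sits directly on C1, an atom whose bonds change, on both sides: on a ring carbon on the left, on the ketone's carbonyl carbon on the right. The fluorine of the 2-fluorophenyl group stands on the ring carbon next to the one bonded to C1. Each fluorine of the 3,5-difluorophenyl group has one ring carbon between its own carbon and the one bonded to C1.

Structures are not part of the comparison: reactants and products are those of B3LYP-D3(BJ)/def2-SVP, and so are the harmonic frequencies; lower means further towards the negative; at 1.0 kcal/mol or less apart, two reaction energies are too close to call; right-hand side less left-hand side, taken between the separate, relaxed molecules of the two sides: that is either member's reaction energy; what is compared throughout is the reaction energy at B3LYP-D3(BJ)/def2-SVP in the gas phase; the zero-point-corrected energy of a molecule is its electronic energy together with what its harmonic vibrations hold at absolute zero.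

The reaction energies in electronic energy are 26.3 kcal/mol (the 3,5-difluorophenyl member) and 27.5 kcal/mol (the 2-fluorophenyl member), so that the 3,5-difluorophenyl member lies 1.2 kcal/mol lower.

In the zero-point-corrected energy the reaction energy of the 3,5-difluorophenyl member is 21.4 kcal/mol and that of the 2-fluorophenyl member 22.5 kcal/mol; the 3,5-difluorophenyl member's reaction energy is the lower of the two, by 1.1 kcal/mol.

The difference, the 2-fluorophenyl member's reaction energy less the 3,5-difluorophenyl member's, is itself a reaction energy: that of a formal exchange, the 2-fluorophenyl member's reaction run forwards and the 3,5-difluorophenyl member's run backwards.

The shifts from electronic energy to the zero-point-corrected energy are -4.9 kcal/mol (the 3,5-difluorophenyl member) and -5.0 kcal/mol (the 2-fluorophenyl member); the difference between the two changes by 0.1 kcal/mol, from +1.2 kcal/mol to +1.1 kcal/mol.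

Within the class (170 counted pairs from 138 reactions), by size, reaction energies shift by 5.2 kcal/mol in the median and differences change by 0.3 kcal/mol; eight in ten differences change by no more than 0.6 kcal/mol; a lower member is named in electronic energy in 136 pairs; in the zero-point-corrected energy that member stays lower in 128, gives way in none, and the call is too close in 8; this pair was itself counted for the class.

For one more pair from the class, the difference in the zero-point-corrected energy can be put equal to the one in electronic energy, a rule that is off by 0.6 kcal/mol or less eight times out of ten; the lower member stays the lower in 128 of 136 pairs that can be ranked; a difference changes by 0.3 kcal/mol in the median, a reaction energy on its own shifts by 5.2 kcal/mol: at least twice as much; the 0.6 kcal/mol reflects how the differences scatter, not how accurate the harmonic treatment is.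

This pair's own difference changes by 0.1 kcal/mol between the two settings, within the rule's 0.6 kcal/mol; the 3,5-difluorophenyl member stays the lower member, in electronic energy and in the zero-point-corrected energy.

How often such an estimate holds was counted on some computed cases of the class; for further cases it may hold less often.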